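Look at the open chain first, `N/[CH:8]=[C:9](/N)[CH:4]=[CH2:7]`. You have four carbons in a row, C8, C9, C4 and C7. C8 carries an amino group and one hydrogen, C9 carries the second amino group, C4 carries one hydrogen, and C7 is a plain methylene end. Now look at what comes out, `N[CH:8]1[CH2:7][CH:4]=[C:9]1N`: a ring of four carbons with one double bond.

Which bonds have to change? The two chain ends join, so C8-C7 forms. C9-C8 drops to a single bond, and C4-C7 drops to a single bond too. C9-C4 rises to a double bond. In the drawn product one amino group stands on a saturated ring carbon, C8, and the other on the ring double bond, at C9.

What would you say from the structures alone? A forecaster who saw nothing else reasoned that this is one pericyclic closure with no intermediate, so the path should run in a single stage. The forecaster argued that both amino groups stabilise the open chain, and it reasoned that the ring would give up some of that stabilisation. The closure was therefore expected to cost energy, and the forecaster concluded that the transition state should lie close to the product. For the height of the climb, the forecaster thought that the amino group on C8 would ease the twist at that chain end, while it thought that the one on C9 would mainly stabilise the reactant. The barrier was expected to be large all the same.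

Now walk along the path with me. Two conventions before any number. For the energies, energies are given in electronic energy at B3LYP-D3(BJ)/def2-SVP in the gas phase, unless something else is named, and a barrier is counted from the minimum at the reactant end of the path. For the bonds, by bond order is meant the Wiberg bond order in the IAO basis.

Where is the top, and how do the two chain ends stand there? Keep your eye on the gap between C8 and C7: 50% into the stretch of the path in which the bonds change, the electronic energy at B3LYP-D3(BJ)/def2-SVP in the gas phase stands at 44.3 kcal/mol above the minimum at the reactant end of the path; C8-C7 is 2.26 Å long (bond order 0.53). The summit of the path is a 44.3 kcal/mol barrier in electronic energy above the minimum at the reactant end of the path at B3LYP-D3(BJ)/def2-SVP in the gas phase. A second functional on the same geometry yields a 46.2 kcal/mol barrier in electronic energy above the minimum at the reactant end of the path at ωB97M-V/def2-TZVP//B3LYP-D3(BJ)/def2-SVP in the gas phase. On the height of the climb, the blind forecast of 38.0 kcal/mol for the barrier in electronic energy above the minimum at the reactant end of the path at B3LYP-D3(BJ)/def2-SVP in the gas phase was 6.3 kcal/mol too low.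

And the place of the saddle point along the way? The blind forecast that the transition state would be late does not hold: judged by how far the bond changes have come, the transition state is central.

What about the course of the path as a whole? Here the forecast that the path would run in one stage holds: the path has a single stage.

Go on to the product end of the stretch, and look once again at the same pair of carbons and at the energy that remains: 100% into the stretch of the path in which the bonds change, the electronic energy at B3LYP-D3(BJ)/def2-SVP in the gas phase stands at 18.5 kcal/mol above the minimum at the reactant end of the path; C8-C7 is 1.75 Å long (bond order 0.90).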